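What has to be known first is what stands on the reacting atoms in `CO[C@H:4]([CH:5]=[CH2:2])[CH2:7][C:1](c1ccccc1)=[CH2:6]>>CO/[CH:4]=[CH:5]\[CH2:2][CH2:6][C:1](c1ccccc1)=[CH2:7]`. C4 carries the methoxy group and C5, the inner carbon of a vinyl unit with C2 at its end. C1 carries the phenyl group and the methylene end C6, and C7 links C1 to C4. Which bonds must change? C2-C6 forms and C4-C7 breaks. C5-C4 and C7-C1 each rise to a double bond, while C2-C5 and C1-C6 each drop to a single bond. As drawn, from left to right, this step is a Cope rearrangement. At the transition state the reacting atoms form a ring of six atoms in a boat shape.

What could one ask of these groups before seeing any number? The forecaster reasoned that an oxygen lone pair should weaken the breaking bond and lower the barrier. The phenyl group on C1 should delocalize radical-like character and so lower the barrier further. The boat should still pay its usual penalty on top of that. The forecaster expected the double bond to release energy on moving into conjugation with oxygen and gaining substitution.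

But which number is meant by the barrier? Unless something else is named, an energy here is an electronic energy at ωB97M-V/def2-TZVP on geometries from B3LYP-D3(BJ)/def2-SVP in the gas phase, and a barrier is counted from the reactant at its lowest located minimum. The bare saddle point stands at a barrier in electronic energy above the reactant at its lowest located minimum at ωB97M-V/def2-TZVP//B3LYP-D3(BJ)/def2-SVP in the gas phase that comes to 45.2 kcal/mol. On this height, the blind forecast of 36.0 kcal/mol for the barrier in electronic energy above the reactant at its lowest located minimum at ωB97M-V/def2-TZVP//B3LYP-D3(BJ)/def2-SVP in the gas phase lies 9.2 kcal/mol under the calculated value.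

Does that figure survive the vibrations? With zero-point energy included, the step shows a barrier in electronic energy with zero-point energy above the reactant at its lowest located minimum at ωB97M-V/def2-TZVP//B3LYP-D3(BJ)/def2-SVP in the gas phase that comes to 44.1 kcal/mol. The enthalpy of activation is the enthalpy difference between saddle point and reactant, which adds the zero-point and thermal terms to the electronic difference. Counted this way, the step has a barrier in enthalpy above the reactant at its lowest located minimum at ωB97M-V/def2-TZVP//B3LYP-D3(BJ)/def2-SVP in the gas phase that comes to 43.6 kcal/mol. What of free energy? The harmonic treatment yields a barrier in free energy (harmonic, 1 atm) above the reactant at its lowest located minimum at ωB97M-V/def2-TZVP//B3LYP-D3(BJ)/def2-SVP in the gas phase that comes to 45.5 kcal/mol. Do the low modes matter? Their treatment after Grimme yields a barrier in free energy (low modes after Grimme, 1 atm) above the reactant at its lowest located minimum at ωB97M-V/def2-TZVP//B3LYP-D3(BJ)/def2-SVP in the gas phase that comes to 44.9 kcal/mol. And the standard state? The harmonic figure then reads as a barrier in free energy (harmonic, 1 M) above the reactant at its lowest located minimum at ωB97M-V/def2-TZVP//B3LYP-D3(BJ)/def2-SVP in the gas phase that comes to 45.5 kcal/mol. The Grimme treatment pairs with it as a barrier in free energy (low modes after Grimme, 1 M) above the reactant at its lowest located minimum at ωB97M-V/def2-TZVP//B3LYP-D3(BJ)/def2-SVP in the gas phase that comes to 44.9 kcal/mol.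

Where does the step lead? The path ends with a reaction energy of -4.5 kcal/mol in electronic energy between the minima at the two ends of the path at ωB97M-V/def2-TZVP//B3LYP-D3(BJ)/def2-SVP in the gas phase. The geometry method reports a reaction energy of -5.3 kcal/mol in electronic energy between the minima at the two ends of the path at B3LYP-D3(BJ)/def2-SVP in the gas phase. The calculation also holds a reaction energy of -2.0 kcal/mol in electronic energy between the separate, relaxed molecules of the two sides at ωB97M-V/def2-TZVP//B3LYP-D3(BJ)/def2-SVP in the gas phase. The blind forecast of -7.0 kcal/mol for the reaction energy in electronic energy between the separate, relaxed molecules of the two sides at ωB97M-V/def2-TZVP//B3LYP-D3(BJ)/def2-SVP in the gas phase lies 5.0 kcal/mol under the calculated value.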